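In `CO/[C:3](=[N:6]\C)[N-:5][N+:8]#[C:4]c1ccccc1Cl>>CO[c:3]1[n:6](C)[c:4](-c2ccccc2Cl)[n:8][n:5]1`, the two atoms that become bonded are C4, which bears an ortho-chlorophenyl group, and N6, which bears a methyl group, while the neighbouring carbon C3 bears a methoxy group. As drawn, from left to right, this step is a ring closure of an N-imidoyl nitrile imine to a 4H-1,2,4-triazole. The reactant `C/[N:6]=[C:3](/[N-:5][N+:8]#[C:4]c1ccccc1Cl)OC` is an open chain of five atoms, running N6, C3, N5, N8, C4, and its one ring is the benzene ring of the aryl group. Along this chain N6 is joined to C3 by a double bond and N8 to C4 by a triple bond, with a formal negative charge on N5 and a formal positive charge on N8, which leaves the molecule neutral overall. The product `CO[c:3]1[n:5][n:8][c:4](-c2ccccc2Cl)[n:6]1C` is a five-membered ring built from those same five atoms, with no formal charge on any of them. The new bond is C4-N6, which links the two ends of the chain and closes the ring; no bond is lost outright. In a Kekulé drawing of the ring, C3-N6 drops to a single bond, N5-C3 rises to a double bond, and C4-N8, triple on the reactant side, is a double bond on the product side. N6 now has three neighbours, C4 being the new one, and it links the ring carbons C3 and C4, which carry the methoxy and ortho-chlorophenyl groups. Each reaction energy is the difference between the reactant and the product, each at its lowest located minimum: what the product side has, less what the reactant side has; energies, geometries and harmonic frequencies alike come from B3LYP-D3(BJ)/def2-SVP, gas phase; in this class one molecule becomes another. For this step the calculation gives a reaction energy of -50.2 kcal/mol in electronic energy and of -47.9 kcal/mol with zero-point energy: its correction is +2.3 kcal/mol. The correction is a change in zero-point energy, the energy that every vibration keeps even at absolute zero: as many molecules leave as entered, and what changes is how stiff the vibrations are. Over 17,607 computed steps of every class in which one molecule becomes another (up to 26 non-hydrogen atoms), the median of the corrections is 0.0 kcal/mol and four in five fall between -0.9 kcal/mol and +1.9 kcal/mol; a step of an unknown class can go by the rule by the count of molecules: its electronic reaction energy alone, with a margin of 1.9 kcal/mol. Among 65 counted steps of this class the median correction is +2.4 kcal/mol; +2.1 kcal/mol to +2.7 kcal/mol holds four in five; this step lies inside that range. To estimate the reaction energy with zero-point energy of a further step of this class, add 2.4 kcal/mol to its electronic reaction energy and allow a margin of 0.3 kcal/mol, that range's farthest reach from its median, which covers at least four in five of the counted steps; the margins told here describe the correction's spread, not the reaction energy's accuracy. Here the rule by the count of molecules leaves -50.2 kcal/mol as it stands, and the calculation gives -47.9 kcal/mol: a gap of 2.3 kcal/mol, outside that rule's margin of 1.9 kcal/mol. With the class's median instead, -50.2 kcal/mol plus 2.4 kcal/mol makes -47.8 kcal/mol, 0.1 kcal/mol away from the computed -47.9 kcal/mol, inside the class's margin of 0.3 kcal/mol; here the class's rule comes nearer. B3LYP-D3(BJ)/def2-SVP puts this step's electronic reaction energy too high: on the same geometries ωB97M-V/def2-TZVP gives -58.8 kcal/mol.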